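The question is what happens in the step `N#C[CH2:9][C:7](=[CH2:5])[NH2:2]>>N#C[CH2:9][CH2:5][C-:7]=[NH2+:2]`, how high its barrier stands and what its transition state looks like.

The forecaster thought of a shift of the carbon C9 from C7 to C5 that would run an alkene backward into a carbene. The structures as drawn set out the atoms concerned. In the reactant, C7 carries the amino group, a double bond to the methylene carbon C5 and a single bond to C9, and C9 carries the cyano group. In the drawn product, C9 is bonded to C5, C7 bears a formal negative charge and N2 a formal positive one. The chain now runs from C7 through C5 and C9 to the cyano group. Neither side of the reaction contains a ring. The C9-C5 bond forms and the C9-C7 bond breaks in the same step. As drawn, C7-N2 rises to a double bond and C7-C5 drops to a single bond. The cyano group stays on C9, and N2 keeps its two hydrogens.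

The forecaster reasoned that this shift would be the reverse of a very easy carbene-to-alkene rearrangement. The forecaster concluded that the step must be strongly uphill. The forecaster argued that lone-pair donation from the nitrogen into the empty orbital at C7 would soften this and would let the carbene exist as a real minimum. The forecaster judged that the cyano group would do little to help, since it would stand one bond away from the migrating carbon. The forecaster assumed that the reverse shift would still have an intrinsic barrier of its own, so the forward barrier would have to exceed the reaction energy by that amount.

The look of the transition state was thought to follow from the same reasoning. The forecaster inferred that so uphill a step should have a late transition state that would resemble the product. C9 should already be fairly well bonded to C5, with the new bond stretched but clearly formed. The old bond to C7 should be well on the way to being broken, and it should be longer than the forming one. The forecaster pictured the migrating carbon leaning toward C5, with the nitrogen beginning to donate into C7.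

Now the calculation. The level is B3LYP-D3(BJ)/def2-SVP in the gas phase and the energies are given in electronic energy, unless something else is named; a barrier is counted from the minimum at the reactant end of the path. The path has a single stage. The calculation assigns the step a 34.3 kcal/mol reaction energy in electronic energy between the minima at the two ends of the path at B3LYP-D3(BJ)/def2-SVP in the gas phase. For the shift of C9 it then gives a barrier of 80.3 kcal/mol in electronic energy above the minimum at the reactant end of the path at B3LYP-D3(BJ)/def2-SVP in the gas phase. The blind forecast of 68.0 kcal/mol for the barrier in electronic energy above the minimum at the reactant end of the path at B3LYP-D3(BJ)/def2-SVP in the gas phase came out 12.3 kcal/mol too low.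

The optimised structures give the breaking bond a C9-C7 distance of 1.52 Å at the reactant end of the path and a C9-C7 distance of 2.01 Å at the transition state. The forecast of 2.05 Å for C9-C7 came out 0.04 Å too long, which counts as a hit. The forming bond comes out with a C9-C5 distance of 1.54 Å at the product end of the path and a C9-C5 distance of 2.05 Å at the transition state. The forecast of 1.80 Å for C9-C5 came out 0.25 Å too short. C9-C5 at the transition state, 2.05 Å, is longer than C9-C7, 2.01 Å.

Next come the electrons. Charges are IAO charges and bond orders are Wiberg bond orders in the IAO basis. C7 shows a charge of 0.14 e on C7 at the reactant end of the path and a charge of -0.10 e on C7 at the transition state. C5 shows a charge of -0.40 e on C5 at the reactant end of the path and a charge of -0.21 e on C5 at the transition state. C9 shows a charge of -0.28 e on C9 at the reactant end of the path and a charge of -0.27 e on C9 at the transition state. The two bonds to the shifting carbon come out with a C9-C5 bond order of 0.47 and a C9-C7 bond order of 0.41. Around C7 the calculation has a C7-N2 bond order of 1.39 and a C7-C5 bond order of 1.47. C9-C5 has made 47% of its change in bond order, and C9-C7 has made 60% of its change in bond order. On average the two forming and breaking bonds stand at 53% of their change in bond order, with a synchronicity of 0.89 at the transition state. As to the position on the path, the blind forecast that the transition state would be late does not hold: this is a central transition state.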